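The drawing in front of me: `CC[N:2]=[N+:4]=[N-:7].c1cc([C:9]#[CH:8])co1>>CC[n:2]1[n:4][n:7][c:9](-c2ccoc2)[cH:8]1`. The forecaster thought the chain of N2, N4 and N7 would have to bend. It reasoned that the triple bond between C8 and C9 would have to give up part of its character before either new bond had got anywhere.

The step drawn here, read from left to right, is a 1,3-dipolar cycloaddition of an azide to an alkyne. Partner A is `CC[N:2]=[N+:4]=[N-:7]`, which bears N2, N4 and N7, and partner B is `[CH:8]#[C:9]c1ccoc1`, which bears C8 and C9.

I read the structures next. The ethyl group stands on N2. C8 carries a hydrogen. C9 carries a ring of five atoms, one of them oxygen. N2-C8 forms and N7-C9 forms, so a new ring of five atoms closes through N2, N4, N7, C9 and C8. That much is plain from the drawing.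

Now I follow the forecast, one step at a time. The forecaster expected the barrier to come from that bending and that loss of triple-bond character. It reasoned that the furyl ring would activate the alkyne only slightly. The forecaster argued that bringing two molecules into one ordered arrangement would add an entropic penalty in free energy. It concluded with a figure for the barrier on that footing.

Then the contacts. The forecaster reasoned that the furyl ring would polarize the alkyne and make C8 the more electrophilic end. That polarization should favour N2-C8. N2-C8 should be the shorter contact at the saddle point, and N7-C9 should be the longer one. The forecaster judged that both new bonds would have travelled only part of the way to their product lengths. It concluded that the transition state would be early. It argued that a strongly exergonic step would go with that look.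

That is the whole forecast. I turn to the calculation.

Is there a saddle point joining the two ends? The optimised structure has a single imaginary frequency of 424i cm-1. The path has a single stage.

I want the contacts now, one at a time. The saddle point has N2-C8 at 2.14 Å at the transition state. The forecast of 2.20 Å for N2-C8 turned out 0.06 Å too long, which counts as a hit. The second contact stands with N7-C9 at 2.27 Å. The forecast of 2.35 Å for N7-C9 turned out 0.08 Å too long, which counts as a hit. The path ends with N2-C8 at 1.36 Å at the product end of the path and N7-C9 at 1.37 Å.

Lengths give me distances. Next I want a measure of progress. Here by bond order is meant the Wiberg bond order in the IAO basis, at B3LYP-D3(BJ)/def2-SVP. The two forming bonds carry a bond order of 0.29 for N2-C8 at the transition state and a bond order of 0.27 for N7-C9. The nitrogen chain shows a bond order of 1.46 for N2-N4 and a bond order of 2.14 for N4-N7. The carbon pair shows a bond order of 2.48 for C8-C9.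

How far along is that? N2-C8 has covered 23% of the way to its product bond order, and N7-C9 has covered 20% of the way to its product bond order. The two forming bonds have made 22% of their change in bond order on average. The two forming bonds come with a synchronicity of 0.93 at the transition state. The blind forecast that the transition state would be early holds: the transition state is early.

Now I need energies, and I fix the terms for them once. The level is ωB97M-V/def2-TZVP//B3LYP-D3(BJ)/def2-SVP in the gas phase, the energies are given in free energy (low modes after Grimme, 1 atm) and a barrier is counted from the separated molecules, unless something else is named.

I start with the partners. What does it take to bend each of them into shape, and what comes back when they meet? The 17.3 kcal/mol of electronic energy to distort partner A, the 9.3 kcal/mol of electronic energy to distort partner B and the electronic interaction energy of -12.4 kcal/mol between them add up to the barrier of 14.2 kcal/mol in electronic energy above the separated molecules at B3LYP-D3(BJ)/def2-SVP in the gas phase.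

I check the orbitals as well. Partner A offers the HOMO of partner A at -7.0 eV at B3LYP-D3(BJ)/def2-SVP and the LUMO of partner A at -0.7 eV at B3LYP-D3(BJ)/def2-SVP. Partner B offers the HOMO of partner B at -6.4 eV at B3LYP-D3(BJ)/def2-SVP and the LUMO of partner B at -0.5 eV at B3LYP-D3(BJ)/def2-SVP. Two crossings are possible between them. The gap from the HOMO of partner A to the LUMO of partner B at B3LYP-D3(BJ)/def2-SVP, 6.5 eV, is larger than the gap from the HOMO of partner B to the LUMO of partner A at B3LYP-D3(BJ)/def2-SVP, 5.7 eV.

What does the step as a whole deliver? Between its two ends the calculation has a -57.0 kcal/mol reaction energy in free energy (low modes after Grimme, 1 atm) between the separate, relaxed molecules of the two sides at ωB97M-V/def2-TZVP//B3LYP-D3(BJ)/def2-SVP in the gas phase.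

One question remains, the height of the climb in free energy. I take it across the functionals, with the best level at the end. The barrier in free energy (low modes after Grimme, 1 atm) above the separated molecules in the gas phase, always with the saddle point and the minima on both sides as optimised at B3LYP-D3(BJ)/def2-SVP, comes to 27.7 kcal/mol at B3LYP-D3(BJ)/def2-SVP, 27.0 kcal/mol at B3LYP-D3(BJ)/6-31G(d), 31.3 kcal/mol at M06-2X/6-31G(d), 35.6 kcal/mol at ωB97X-D/def2-TZVP and 33.3 kcal/mol at ωB97M-V/def2-TZVP. The blind forecast of 31.0 kcal/mol for the barrier in free energy (low modes after Grimme, 1 atm) above the separated molecules at ωB97M-V/def2-TZVP//B3LYP-D3(BJ)/def2-SVP in the gas phase turned out 2.3 kcal/mol too low.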